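I start with the bonds in `[OH+]=C([C:3](Cl)=[CH2:4])[C:5](Cl)=[CH2:8]>>OC1=[C:5](Cl)[CH2:8][CH2:4][C+:3]1Cl`. C4-C8 forms, and it joins the two methylene ends. No bond breaks outright. C4-C3 drops to a single bond. C5-C8 drops to a single bond. The right side carries a double bond from C5 to the carbon bearing the oxygen, and the carbon-oxygen double bond drops to a single bond. The formal positive charge sits on the oxygen on the left and on C3 on the right. The drawn product has a five-membered ring. Each of the two chlorines stays where it is.

The step drawn here, read from left to right, is a Nazarov cyclisation.

Now I need a height for this step. Which number do I call the barrier? How far does it move with the kind of energy? How far does it move with the level of theory? I fix my convention before I answer. Unless something else is named, an energy here is an electronic energy at ωB97M-V/def2-TZVP on geometries from B3LYP-D3(BJ)/def2-SVP in the gas phase, and a barrier is counted from the reactant at its lowest located minimum.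

I begin with the bare quantity, and the calculation finds a 12.3 kcal/mol barrier in electronic energy above the reactant at its lowest located minimum at ωB97M-V/def2-TZVP//B3LYP-D3(BJ)/def2-SVP in the gas phase. Next I bring in the vibrations, and I write down a 12.1 kcal/mol barrier in electronic energy with zero-point energy above the reactant at its lowest located minimum at ωB97M-V/def2-TZVP//B3LYP-D3(BJ)/def2-SVP in the gas phase. Then I note an 11.7 kcal/mol barrier in enthalpy above the reactant at its lowest located minimum at ωB97M-V/def2-TZVP//B3LYP-D3(BJ)/def2-SVP in the gas phase.

The free energy of activation is the difference in Gibbs free energy between the transition state and the reactant, the quantity that enters transition state theory.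

For this step I have a 13.0 kcal/mol barrier in free energy (harmonic, 1 atm) above the reactant at its lowest located minimum at ωB97M-V/def2-TZVP//B3LYP-D3(BJ)/def2-SVP in the gas phase. Going from electronic energy to free energy (harmonic, 1 atm) at B3LYP-D3(BJ)/def2-SVP in the gas phase moves the barrier, counted from the reactant at its lowest located minimum, by 0.7 kcal/mol, which counts as about the same. I turn to the low modes and record a 12.5 kcal/mol barrier in free energy (low modes after Grimme, 1 atm) above the reactant at its lowest located minimum at ωB97M-V/def2-TZVP//B3LYP-D3(BJ)/def2-SVP in the gas phase. The standard state is the last thing I change. With harmonic modes I get a 13.0 kcal/mol barrier in free energy (harmonic, 1 M) above the reactant at its lowest located minimum at ωB97M-V/def2-TZVP//B3LYP-D3(BJ)/def2-SVP in the gas phase. With the treatment after Grimme I get a 12.5 kcal/mol barrier in free energy (low modes after Grimme, 1 M) above the reactant at its lowest located minimum at ωB97M-V/def2-TZVP//B3LYP-D3(BJ)/def2-SVP in the gas phase.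

Now I keep the geometries fixed and change the level. On the geometries optimised at B3LYP-D3(BJ)/def2-SVP, the saddle point's and those of the minima on both sides, the barrier in electronic energy above the reactant at its lowest located minimum in the gas phase comes to 12.7 kcal/mol at B3LYP-D3(BJ)/def2-SVP, 10.9 kcal/mol at B3LYP-D3(BJ)/def2-TZVP, 12.2 kcal/mol at M06-2X/def2-TZVP, 14.2 kcal/mol at ωB97X-D/def2-SVP and 12.3 kcal/mol at ωB97M-V/def2-TZVP. I take each level in turn against the level of the geometries. Going from B3LYP-D3(BJ)/def2-SVP to B3LYP-D3(BJ)/def2-TZVP//B3LYP-D3(BJ)/def2-SVP, in electronic energy in the gas phase, lowers the barrier, counted from the reactant at its lowest located minimum, by 1.8 kcal/mol. Going from B3LYP-D3(BJ)/def2-SVP to M06-2X/def2-TZVP//B3LYP-D3(BJ)/def2-SVP, in electronic energy in the gas phase, moves the barrier, counted from the reactant at its lowest located minimum, by 0.5 kcal/mol, which counts as about the same. Going from B3LYP-D3(BJ)/def2-SVP to ωB97X-D/def2-SVP//B3LYP-D3(BJ)/def2-SVP, in electronic energy in the gas phase, raises the barrier, counted from the reactant at its lowest located minimum, by 1.5 kcal/mol.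

That leaves the far end of the path, the ring with its cation at C3.

The closure has a -24.3 kcal/mol reaction energy in electronic energy between the minima at the two ends of the path at B3LYP-D3(BJ)/def2-SVP in the gas phase.

The closure has a -24.7 kcal/mol reaction energy in electronic energy between the minima at the two ends of the path at ωB97M-V/def2-TZVP//B3LYP-D3(BJ)/def2-SVP in the gas phase.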